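`[CH:4]#[N+:5][CH2-:1].FC(F)(F)C[C:3]#[CH:9]>>FC(F)(F)C[C:3]1=[CH:9][CH2:1][N:5]=[CH:4]1`

`[CH:4]#[N+:5][CH2-:1].c1ccc(CC[C:3]#[CH:9])cc1>>c1ccc(CC[C:3]2=[CH:9][CH2:1][N:5]=[CH:4]2)cc1`

The two reactions shown share their class: either one, taken from left to right as drawn, is a 1,3-dipolar cycloaddition of a nitrile ylide to an alkyne.

Both reactions start from the same nitrile ylide, `[CH:4]#[N+:5][CH2-:1]`. In it, C4 carries one hydrogen, N5 carries the positive charge, and C1, a methylene carbon, carries the negative charge. Its partner on the left-hand side is a terminal alkyne: `[CH:9]#[C:3]CC(F)(F)F` in the trifluoromethyl member, `[CH:9]#[C:3]CCc1ccccc1` in the benzyl member. In each alkyne, C9 is the end carbon with its hydrogen, and C3 is the inner carbon, bonded to a methylene carbon. The right-hand side of each reaction is one molecule with a five-membered ring and no formal charges. That ring holds C3, C9, C1, N5 and C4, in that order. Two new bonds close it: C4-C3 forms and C1-C9 forms. No bond is lost outright. C3-C9 is triple on the left-hand side and double on the right-hand side. The carbon-nitrogen triple bond of the ylide stands as a double bond in the ring. The one group that differs hangs on the methylene carbon bonded to C3: a trifluoromethyl group in the trifluoromethyl member, a benzyl group in the benzyl member. On both sides the group sits further off, with that methylene carbon between it and C3.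

One definition serves both members: right-hand side less left-hand side, taken between the separate, relaxed molecules of the two sides; lower means further towards the negative; at 1.0 kcal/mol or less apart, two reaction energies are too close to call; neither the kind of energy nor the level changes: each number is an electronic reaction energy at B3LYP-D3(BJ)/def2-SVP; in the solvent model no structure is relaxed again: reactants and products stand as optimised in the gas phase.

The trifluoromethyl member's reaction energy in the gas phase amounts to -94.1 kcal/mol, the benzyl member's to -92.8 kcal/mol: the trifluoromethyl member is lower in reaction energy by 1.3 kcal/mol.

The reaction energies in a conductor-like polarizable continuum model of acetonitrile are -93.1 kcal/mol (the trifluoromethyl member) and -91.2 kcal/mol (the benzyl member), so that the trifluoromethyl member lies 1.9 kcal/mol lower.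

Run the benzyl member's reaction forwards and the trifluoromethyl member's backwards, on paper: the energy of that exchange is the benzyl member's reaction energy less the trifluoromethyl member's.

On going from the gas phase to the conductor-like model of acetonitrile the reaction energy of the trifluoromethyl member shifts by +1.0 kcal/mol, the one of the benzyl member by +1.6 kcal/mol; that takes the difference from +1.3 kcal/mol to +1.9 kcal/mol: a change of 0.6 kcal/mol.

In this class, where 175 pairs of 187 reactions are counted, the median shift of a reaction energy is 1.0 kcal/mol in size, the median change of a difference 0.3 kcal/mol; eight in ten differences change by 0.6 kcal/mol or less; a lower member can be named in the gas phase in 99 pairs: in the conductor-like model of acetonitrile the same member is lower in 87, the other in none, and the call is too close in 12; that count includes this pair.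

If a further pair from the class is to be judged, the difference in the gas phase is kept as the estimate in the conductor-like model of acetonitrile, with 0.6 kcal/mol either way covering eight cases out of ten; of the 99 ranked pairs the ranking survives in 87; for a single reaction energy the median shift is 1.0 kcal/mol, two times the difference's 0.3 kcal/mol or more; the accuracy of the continuum model is not what these counts test.

For this pair the rule is off by 0.6 kcal/mol, a miss within the 0.6 kcal/mol that covers eight pairs in ten; and the trifluoromethyl member keeps the lower reaction energy from the gas phase to the conductor-like model of acetonitrile.

How often such an estimate holds was counted on some computed cases of the class; for further cases it may hold less often.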